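Start with the drawing and with what sits on or next to the reacting atoms: `C1CC([C:8]([CH:4]=[C:5]=[O:7])=[O:9])C1.FC(F)(F)[CH:3]=[O:6]>>FC(F)(F)[C@@H:3]1[O:9][C:8](C2CCC2)=[CH:4][C:5](=[O:7])[O:6]1`. The step drawn here, read from left to right, is a [4+2] cycloaddition of an alpha-oxoketene with a carbonyl compound to a 1,3-dioxin-4-one.

What is the molecule on the left? It is `[O:7]=[C:5]=[CH:4][C:8](=[O:9])C1CCC1`. Its ketene carbon C5 holds O7 by a double bond and is double-bonded to C4. C4 bears one hydrogen and is joined to the ketone carbon C8, and C8 holds O9 by a double bond. The remaining substituent on C8 is a cyclobutyl group, a four-membered carbon ring.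

And its partner? That is `[O:6]=[CH:3]C(F)(F)F`, an aldehyde. Its carbon C3 bears one hydrogen, a trifluoromethyl group and the double-bonded oxygen O6.

On the right of the arrow stands `[O:7]=[C:5]1[CH:4]=[C:8](C2CCC2)[O:9][C@@H:3](C(F)(F)F)[O:6]1`, with a six-membered ring made up of C3, O9, C8, C4, C5 and O6.

Which bonds are new? Two bonds form: O9-C3 joins the ketone oxygen to the aldehyde carbon, and C5-O6 joins the ketene carbon to the aldehyde oxygen. Which are gone? As drawn, none breaks.

What becomes of the double bonds? O9-C8 drops to a single bond, C3-O6 drops to a single bond, and C4-C5 drops to a single bond, while C8-C4 rises to a double bond.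

Now look at two ring atoms of the product. C5 stands between C4 and O6, with O7 as its carbonyl oxygen. C3 holds O6, O9, one hydrogen and the trifluoromethyl group, and the drawing gives this centre one configuration.

The comparison is of electronic energies in the gas phase; the geometries come from B3LYP-D3(BJ)/def2-SVP and stay the same at both levels; by reaction energy is meant the difference between the separate, relaxed molecules of the two sides. From B3LYP/def2-SVP to B3LYP-D3(BJ)/def2-SVP this step's reaction energy goes from -31.6 kcal/mol to -37.0 kcal/mol; the shift is -5.4 kcal/mol. For this class (473 counted steps), the median shift is -6.1 kcal/mol and eight of ten fall between -7.6 kcal/mol and -4.3 kcal/mol; this step is among those counted and lies inside that span. As to a further step of the class, the class's rule gives that step's reaction energy at B3LYP-D3(BJ)/def2-SVP as the one at B3LYP/def2-SVP less 6.1 kcal/mol, allowing 1.8 kcal/mol, as far as that span reaches from the median; that margin is on the change of level alone. Worked on this step, -31.6 kcal/mol less 6.1 kcal/mol makes -37.7 kcal/mol, where B3LYP-D3(BJ)/def2-SVP gives -37.0 kcal/mol; the difference, 0.7 kcal/mol, is inside the margin.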